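Question: how high is the barrier of the step `O=[c:4]1[o:7][c:3](-c2ccccc2)[n:2][n:9]1-c1cccc(Cl)c1>>O=[C:4]=[O:7].Clc1cccc([N-:9][N+:2]#[C:3]c2ccccc2)c1`, and which of the numbers for one saddle point is meant by that word?

The reactant `O=[c:4]1[o:7][c:3](-c2ccccc2)[n:2][n:9]1-c1cccc(Cl)c1` is a five-membered ring. C3 bears a phenyl group and is bonded to O7 and N2. N9 bears a chlorophenyl group and is bonded to N2 and C4. C4 is bonded to O7 and carries the carbonyl oxygen. Two bonds break, C3-O7 and N9-C4, so C4 leaves with O7 and the carbonyl oxygen as `O=C=O`, and C3, N2 and N9 remain in `Clc1cccc([N-][N+]#Cc2ccccc2)c1`. The step drawn here, read from left to right, is a loss of carbon dioxide from a 1,3,4-oxadiazol-2(3H)-one to a nitrile imine.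

The forecaster reasoned that the release of carbon dioxide would give a strong thermodynamic push. It argued that the two aryl groups would stabilise the nitrile imine somewhat, but that this would fall short of repaying the two lost ring bonds and the delocalization of the ring. The step should therefore be uphill in electronic energy. The forecaster pictured a saddle point with both ring bonds stretched and the dipole developing. It reasoned that the aryl groups should stabilise that developing dipole too.

For what follows, barriers are counted from the reactant at its lowest located minimum; unless something else is named they are given in electronic energy, in the gas phase, at ωB97M-V/def2-TZVP//B3LYP-D3(BJ)/def2-SVP. The calculation gives a barrier of 60.0 kcal/mol in electronic energy above the reactant at its lowest located minimum at ωB97M-V/def2-TZVP//B3LYP-D3(BJ)/def2-SVP in the gas phase. On that height, the blind forecast of 38.0 kcal/mol for the barrier in electronic energy above the reactant at its lowest located minimum at ωB97M-V/def2-TZVP//B3LYP-D3(BJ)/def2-SVP in the gas phase came out 22.0 kcal/mol too low.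

Now the other kinds of energy, starting from the electronic energy. With zero-point energy the saddle point has a barrier of 56.7 kcal/mol in electronic energy with zero-point energy above the reactant at its lowest located minimum at ωB97M-V/def2-TZVP//B3LYP-D3(BJ)/def2-SVP in the gas phase. The next quantity is the heat taken up at constant pressure in going from the reactant to the saddle point. In enthalpy the step shows a barrier of 57.4 kcal/mol in enthalpy above the reactant at its lowest located minimum at ωB97M-V/def2-TZVP//B3LYP-D3(BJ)/def2-SVP in the gas phase. Harmonic free energy brings a barrier of 54.8 kcal/mol in free energy (harmonic, 1 atm) above the reactant at its lowest located minimum at ωB97M-V/def2-TZVP//B3LYP-D3(BJ)/def2-SVP in the gas phase. As a shift, going from electronic energy to free energy (harmonic, 1 atm) at B3LYP-D3(BJ)/def2-SVP in the gas phase lowers the barrier, counted from the reactant at its lowest located minimum, by 5.2 kcal/mol. Low modes after Grimme give a barrier of 55.5 kcal/mol in free energy (low modes after Grimme, 1 atm) above the reactant at its lowest located minimum at ωB97M-V/def2-TZVP//B3LYP-D3(BJ)/def2-SVP in the gas phase. The other standard state gives a barrier of 54.8 kcal/mol in free energy (harmonic, 1 M) above the reactant at its lowest located minimum at ωB97M-V/def2-TZVP//B3LYP-D3(BJ)/def2-SVP in the gas phase and a barrier of 55.5 kcal/mol in free energy (low modes after Grimme, 1 M) above the reactant at its lowest located minimum at ωB97M-V/def2-TZVP//B3LYP-D3(BJ)/def2-SVP in the gas phase.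

Where does the step lead? The path has a 42.7 kcal/mol reaction energy in electronic energy between the minima at the two ends of the path at ωB97M-V/def2-TZVP//B3LYP-D3(BJ)/def2-SVP in the gas phase. The geometry level has a 36.0 kcal/mol reaction energy in electronic energy between the minima at the two ends of the path at B3LYP-D3(BJ)/def2-SVP in the gas phase. The step has a 47.7 kcal/mol reaction energy in electronic energy between the separate, relaxed molecules of the two sides at ωB97M-V/def2-TZVP//B3LYP-D3(BJ)/def2-SVP in the gas phase. The blind forecast of 17.0 kcal/mol for the reaction energy in electronic energy between the separate, relaxed molecules of the two sides at ωB97M-V/def2-TZVP//B3LYP-D3(BJ)/def2-SVP in the gas phase came out 30.7 kcal/mol too low.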